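Start with what sits on the reacting atoms. The diene `C[C:8]1=[CH:5][CH:7]=[CH:6]C1` is a five-membered ring with one saturated methylene carbon, and its two diene ends differ: C8 carries a methyl group, C6 carries only a hydrogen. The partner `FC(F)(F)[CH:1]=[O:3]` is an aldehyde whose carbonyl carbon C1 bears a trifluoromethyl group and is double-bonded to O3. The carbonyl group adds across the two diene ends and gives a bridged bicyclic ether.

The fork lies in which way round the carbonyl group goes on. In the two ortho paths the new bonds are C8-C1 and C6-O3, which puts the trifluoromethyl-bearing carbon next to the methyl-bearing one, as in `C[C@:8]12[CH:5]=[CH:7][C@H:6](C1)[O:3][C@H:1]2C(F)(F)F`. In the two meta paths the new bonds are C6-C1 and C8-O3, which joins the oxygen to the methyl-bearing carbon, as in `C[C@@:8]12[CH:5]=[CH:7][C@@H:6](C1)[C@H:1](C(F)(F)F)[O:3]2`. Each of these comes in an endo and an exo version, which differ in the configuration at C1, and that makes four paths. In every one of them the reacting atoms form a ring of six atoms at the transition state.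

From the structures alone, the forecaster reasoned that the methyl group would make the far end C6 the better site for attack on the aldehyde carbon. It reasoned further that positive charge gathering on C8 would be steadied by the methyl group while that carbon waits for the oxygen. The meta paths should therefore come below the ortho paths. In the ortho paths the forecaster expected that the two substituted carbons would be ill suited electronically to bond and would get in each other's way. Within each regiochemistry the forecaster expected endo to lie slightly below exo, and it thought that the regiochemical effect would outweigh this one.

Now to the four saddle points. For what follows, bond orders are Wiberg bond orders in the IAO basis, at B3LYP-D3(BJ)/def2-SVP. The endo ortho geometry shows 1.99 Å for C8-C1 and 2.10 Å for C6-O3 at the transition state of the endo ortho path; there C8-C1 has covered 51% of the way to its product bond order, and C6-O3 has covered 34% of the way to its product bond order. The exo ortho geometry shows 2.04 Å for C8-C1 and 2.07 Å for C6-O3 at the transition state of the exo ortho path, and C8-C1 has covered 50% of the way to its product bond order, while C6-O3 has covered 37% of the way to its product bond order. The endo meta geometry has 1.94 Å for C6-C1 and 2.21 Å for C8-O3 at the transition state of the endo meta path, and C6-C1 is further along than C8-O3 at the transition state of the endo meta path. Its exo counterpart has 1.95 Å for C6-C1 and 2.22 Å for C8-O3 at the transition state of the exo meta path, and at the transition state of the exo meta path, C8-O3 is less advanced than C6-C1.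

How far along the way does each saddle point sit? For the ortho pair, the transition state of the endo ortho path is central and the transition state of the exo ortho path is central. For the meta pair, the transition state of the endo meta path is early and the transition state of the exo meta path is early.

The energies need a convention: unless something else is named, an energy here is an electronic energy at ωB97M-V/def2-TZVP on geometries from B3LYP-D3(BJ)/def2-SVP in the gas phase, and a barrier is counted from the separated molecules. On the order of the four barriers, the blind forecast that the barriers would rise in the order the endo meta path, the exo meta path, the endo ortho path and the exo ortho path holds: in rising order of the barrier in electronic energy above the separated molecules at ωB97M-V/def2-TZVP//B3LYP-D3(BJ)/def2-SVP in the gas phase: the endo meta path, 6.8 kcal/mol; the exo meta path, 8.6 kcal/mol; the endo ortho path, 10.5 kcal/mol; the exo ortho path, 13.9 kcal/mol. The whole spread comes to a range of 7.1 kcal/mol between the lowest and the highest value of the barrier in electronic energy above the separated molecules at ωB97M-V/def2-TZVP//B3LYP-D3(BJ)/def2-SVP in the gas phase in the series.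

For a chemist who wants one isomer, the gap that counts is the one between the two meta paths. In the calculation the barrier in electronic energy above the separated molecules at ωB97M-V/def2-TZVP//B3LYP-D3(BJ)/def2-SVP in the gas phase of the exo meta path lies 1.8 kcal/mol above that of the endo meta path, and the endo meta path is favoured over the exo meta path, of the paths computed. Across the regiochemistry, with endo kept on both sides, the barrier in electronic energy above the separated molecules at ωB97M-V/def2-TZVP//B3LYP-D3(BJ)/def2-SVP in the gas phase of the endo ortho path lies 3.7 kcal/mol above that of the endo meta path.

The geometries' own level gives its own figures for the meta pair. The endo meta path has a barrier of 2.8 kcal/mol in electronic energy above the separated molecules at B3LYP-D3(BJ)/def2-SVP in the gas phase on the endo meta path. The exo meta path has a barrier of 4.1 kcal/mol in electronic energy above the separated molecules at B3LYP-D3(BJ)/def2-SVP in the gas phase on the exo meta path.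

The four products can be compared as well: in rising order of the reaction energy in electronic energy between the separate, relaxed molecules of the two sides at ωB97M-V/def2-TZVP//B3LYP-D3(BJ)/def2-SVP in the gas phase: the exo meta path, -23.3 kcal/mol, and the endo meta path, -22.4 kcal/mol, about the same; the exo ortho path, -20.4 kcal/mol, and the endo ortho path, -19.9 kcal/mol, about the same. Does the reaction energy go along with the barrier here?

Among the four paths, in every pair that differs in both, the lower barrier in electronic energy above the separated molecules at ωB97M-V/def2-TZVP//B3LYP-D3(BJ)/def2-SVP in the gas phase goes with the lower reaction energy between the separate, relaxed molecules of the two sides; in two further pairs the barrier differs though the reaction energy does not.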